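Groups first, as drawn in `CN(C)[C:2](=[CH2:9])[CH2:3][N+:7](C)(C)[O-:8]>>CN(C)[C:2]([CH2:9][O:8][N:7](C)C)=[CH2:3]`: C2 carries a dimethylamino group and a double bond to the methylene end C9, and its third neighbour, the methylene C3, is bonded to N7.

The step drawn here, read from left to right, is a [2,3]-Meisenheimer rearrangement of an allylic amine oxide.

On the left, the molecule is neutral overall, with a formal plus charge on N7 and a formal minus charge on O8. N7 has four bonds: to C3, to O8 and to two methyl groups. Walking along the skeleton gives an open chain of five atoms, O8, N7, C3, C2, C9, with O8 and C9 at its two ends. On the right, no atom bears a formal charge. O8 has two bonds, one to C9 and one to N7, and N7 has three. C9-O8 is the new bond, and it links the two ends of that chain. C3-N7 breaks, which leaves C3 with no bond to nitrogen. C9-C2 drops to a single bond, and C2-C3 rises to a double bond. In the product, C3 is the methylene end and C9 is a methylene between C2 and O8.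

The comparison is of electronic energies in the gas phase; the geometries come from B3LYP-D3(BJ)/def2-SVP and stay the same at both levels; reaction energies are differences between the reactant and the product, each at its lowest located minimum. The reaction energy of this step is -16.6 kcal/mol at B3LYP-D3(BJ)/def2-SVP, -13.5 kcal/mol at B3LYP-D3(BJ)/def2-TZVP, a shift of +3.1 kcal/mol. For this class (91 counted steps), the shift has its median at +3.5 kcal/mol; +2.6 kcal/mol to +4.5 kcal/mol holds eight of ten; this step, one of those counted, lies inside that span. On a further step of the class, the reaction energy at B3LYP-D3(BJ)/def2-TZVP is estimated as the one at B3LYP-D3(BJ)/def2-SVP plus 3.5 kcal/mol, usually to within 1.0 kcal/mol, as far as that span reaches from the median; such a margin covers the move from one level to the other and says nothing of the error left at the second. Applied to this step, the rule turns -16.6 kcal/mol into -13.1 kcal/mol (plus 3.5 kcal/mol), against -13.5 kcal/mol at B3LYP-D3(BJ)/def2-TZVP; the two values lie 0.4 kcal/mol apart, inside the margin; without the median shift the two values lie 3.1 kcal/mol apart.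

How often such an estimate holds was counted on some computed cases of the class; for further cases it may hold less often.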